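Which ring of atoms carries the bond changes in the step `[CH4:5].[H]/N=C\[N:4]=[C:8]=C>>[H]/N=C\[NH:4][C:8](=C)[CH3:5]`, and what does each molecule bring to that ring? Sorted by what happens to the bonds, this step stands with steps that start from two molecules, from a public data set, recomputed at one level, in which likewise a carbon-carbon bond forms, a hydrogen-nitrogen bond forms, a carbon-hydrogen bond breaks and a carbon-nitrogen double bond becomes a single bond. For the class it counts which bonds change and which of them share an atom, nothing else in the molecules; no member has more than 10 non-hydrogen atoms.

The ring of reacting atoms at the saddle point has four members: C5, H5, N4 and C8. Methane, `[CH4:5]`, brings C5 and H5: C5 is its carbon, and H5 is one of the four hydrogens on that carbon. The partner, `[H]/N=C\[N:4]=[C:8]=C`, is an open-chain ketenimine that brings N4 and C8. N4 stands double-bonded to C8 and singly bonded to a carbon that bears one hydrogen and a double bond to a nitrogen with a hydrogen of its own. C8 is the central carbon of two adjacent double bonds: one runs to N4, the other to a methylene end. The C5-H5 bond breaks, the new bonds N4-H5 and C5-C8 form, and N4-C8 drops to a single bond. In the product, `[H]/N=C\[NH:4][C:8](=C)[CH3:5]`, N4 bears the former H5, and C8 bears the methyl group of C5 beside its methylene end.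

The two barriers told here count from the separated molecules; in this class two molecules meet at the saddle point; all at B3LYP-D3(BJ)/def2-SVP in the gas phase, the geometries and harmonic frequencies too. The zero-point energy is the vibrational energy left at absolute zero; the saddle point's share less the starting point's is added to the electronic barrier. In electronic energy the barrier is 72.4 kcal/mol, with zero-point energy 71.4 kcal/mol: this step's correction comes to -1.0 kcal/mol. The class is counted over 75 steps: their median correction is -1.8 kcal/mol, and four in five of them fall between -2.5 kcal/mol and -0.5 kcal/mol; the step told here lies inside that range. With 1.8 kcal/mol taken off, the electronic barrier met the barrier with zero-point energy within 1.3 kcal/mol in at least four of five counted steps; the same serves for a further step of the class. Checked on this step itself: 70.6 kcal/mol from the rule, 71.4 kcal/mol from the calculation, a distance of 0.8 kcal/mol, inside the margin.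

How often such an estimate holds was counted on some computed cases of the class; for further cases it may hold less often.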